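`C[c:10]1[n:7][n:6][cH:3][n:1][n:5]1.[CH:4]#[CH:9]>>C[C@@:10]12[N:7]=[N:6][C@@H:3]([N:1]=[N:5]1)[CH:9]=[CH:4]2`

`C[c:10]1[n:7][n:6][cH:3][n:1][n:5]1.C1CC1[C:9]#[CH:4]>>C[C@@:10]12[N:7]=[N:6][C@@H:3]([N:1]=[N:5]1)[C:9](C1CC1)=[CH:4]2`

As drawn, from left to right, either reaction is a Diels-Alder reaction of an azine with an alkyne.

One change separates the hydrogen member from the cyclopropyl member: the group on C9 of the alkyne, a hydrogen atom in the one and a cyclopropyl ring in the other. C9 is itself a reacting atom: it gains a new bond to C3. The other alkyne carbon, C4, carries a hydrogen atom in both members.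

The azine is the same molecule in both, a methyl-substituted tetrazine: a six-membered ring of C10, N7, N6, C3, N1 and N5, with the methyl group on C10 and a hydrogen atom on C3.

In both members two bonds form, C10-C4 and C3-C9, so the alkyne spans the ring between C10 and C3. No bond breaks as drawn. C4-C9, a triple bond in the alkyne, drops to a double bond. C10-N5, C10-N7, N1-C3 and N6-C3 drop to single bonds, while N5-N1 and N7-N6 rise to double bonds.

Each product is a bicyclic adduct with all four nitrogen atoms in place: C10 and C3 are its bridgeheads, joined by three two-atom bridges, N7-N6, N5-N1 and C4-C9. The methyl group sits on bridgehead C10.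

Gaps of 1.0 kcal/mol or less are left uncalled; the zero of both barriers is the separated molecules; no structure is optimised anew for either level: the geometries are those of B3LYP-D3(BJ)/def2-SVP; the numbers compared are electronic energies in the gas phase.

The barriers at B3LYP-D3(BJ)/def2-SVP are 14.2 kcal/mol for the hydrogen member and 13.0 kcal/mol for the cyclopropyl member: the cyclopropyl member has the lower barrier, by 1.2 kcal/mol.

For the hydrogen member the barrier at ωB97M-V/def2-TZVP is 17.9 kcal/mol, for the cyclopropyl member it is 16.8 kcal/mol; the cyclopropyl member's is the lower by 1.1 kcal/mol.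

Going from B3LYP-D3(BJ)/def2-SVP to ωB97M-V/def2-TZVP, the barrier of the hydrogen member moves by +3.7 kcal/mol, that of the cyclopropyl member by +3.8 kcal/mol: the gap (the cyclopropyl member's barrier less the hydrogen member's) goes from -1.2 kcal/mol to -1.1 kcal/mol and so moves by 0.1 kcal/mol.

Across 150 counted pairs of 119 reactions in this class, barriers move by 4.1 kcal/mol in the median, gaps by 0.5 kcal/mol, each taken without its sign; in eight of ten pairs the gap moves by 1.2 kcal/mol at most; of the 74 pairs whose gap is called at B3LYP-D3(BJ)/def2-SVP, the order at ωB97M-V/def2-TZVP is the same in 60, the reverse in none and too close to call in 14; the class's count takes in this pair too.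

If a further pair of this class is in question, take the gap at B3LYP-D3(BJ)/def2-SVP as the estimate of the gap at ωB97M-V/def2-TZVP, usually to within 1.2 kcal/mol; a barrier by itself moves by 4.1 kcal/mol in the median, at least twice as far as a gap (0.5 kcal/mol); how true either level is lies outside these numbers.

Here the gap moves by 0.1 kcal/mol, which is within the allowance of 1.2 kcal/mol; the cyclopropyl member has the lower barrier at B3LYP-D3(BJ)/def2-SVP and at ωB97M-V/def2-TZVP alike: the order holds.

How often such an estimate holds was counted on some computed cases of the class; for further cases it may hold less often.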